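`O=c1o[cH:6][cH:3][cH:2][cH:4]1.C/[CH:9]=[CH:1]/C>>C[C@@H:9]1[C@H:4]2C(=O)O[C@H:6]([CH:3]=[CH:2]2)[C@H:1]1C`

`O=c1o[cH:6][cH:3][cH:2][cH:4]1.CS(=O)(=O)/[CH:9]=[CH:1]/C>>CS(=O)(=O)[C@H:9]1[C@@H:4]2C(=O)O[C@@H:6]([CH:3]=[CH:2]2)[C@@H:1]1C`

The two reactions drawn here belong to one class: read from left to right, each is a Diels-Alder reaction of a 2-pyrone with an alkene.

The single change between the two structures is the group on C9: the methyl member has a methyl group there, and the methylsulfonyl member has a methylsulfonyl group, attached through its sulfur atom. C9 is an alkene carbon and a reacting atom, and it takes a new bond in the step drawn. The diene partner is the same pyrone in both members, a six-membered ring of one oxygen and five carbons: the ring oxygen is bonded to the carbonyl carbon and to C6, and the carbonyl carbon to C4. Its diene runs C4, C2, C3, C6. In the alkene partner, C9 is doubly bonded to C1, which carries a methyl group in both members, and the substituents on the two carbons stand trans as drawn. Two bonds form, C4-C9 and C6-C1, and no bond breaks. C4-C2, C3-C6 and C9-C1 each drop to a single bond, and C2-C3 rises to a double bond. Each product is a bicyclic lactone: a new six-membered carbocycle runs through C4, C9, C1, C6, C3 and C2, and the carbonyl carbon and ring oxygen bridge C4 and C6.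

A gap is called only where it is larger than 1.0 kcal/mol; every barrier below is an electronic energy in the gas phase; for either member a barrier is the height above the separated molecules; the energies at both levels rest on the geometries optimised at B3LYP-D3(BJ)/def2-SVP.

The methyl member comes to a barrier of 29.0 kcal/mol at B3LYP/def2-SVP, the methylsulfonyl member to one of 25.1 kcal/mol: the two lie 3.9 kcal/mol apart, and the methylsulfonyl member has the lower barrier.

At B3LYP-D3(BJ)/def2-SVP the calculation gives 17.9 kcal/mol for the methyl member and 11.5 kcal/mol for the methylsulfonyl member; the methylsulfonyl member's is the lower by 6.4 kcal/mol.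

With the change of level the methyl member's barrier moves by -11.1 kcal/mol and the methylsulfonyl member's by -13.6 kcal/mol; taken as the methylsulfonyl member's barrier less the methyl member's, the gap is -3.9 kcal/mol at B3LYP/def2-SVP and -6.4 kcal/mol at B3LYP-D3(BJ)/def2-SVP, a move of 2.5 kcal/mol.

Across 183 counted pairs of 132 reactions in this class, a single barrier moves by a median of 11.0 kcal/mol, the gap of a pair by a median of 0.8 kcal/mol, signs left aside; eight of ten gaps stay within 1.4 kcal/mol; 125 of the pairs have a gap that is called at B3LYP/def2-SVP: at B3LYP-D3(BJ)/def2-SVP the order is kept in 110 of these, turned round in 1 and too close to call in 14; the count takes in this pair too.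

For a further pair of this class, what the gap is at B3LYP/def2-SVP serves as the estimate at B3LYP-D3(BJ)/def2-SVP, and eight of ten stay within 1.4 kcal/mol of that; the barriers themselves move at least twice as far: 11.0 kcal/mol in the median against 0.8 kcal/mol; these numbers leave aside how near either level comes to the truth.

Here the gap moves by 2.5 kcal/mol, which is beyond the allowance of 1.4 kcal/mol; the methylsulfonyl member has the lower barrier at B3LYP/def2-SVP and at B3LYP-D3(BJ)/def2-SVP alike: the order holds.

How often such an estimate holds was counted on some computed cases of the class; for further cases it may hold less often.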